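How high is the barrier of this step, when I see several numbers quoted for it?

Look at the drawing: `c1ccc([CH:9]=[O:1])c(-c2cc(ccc2)Cl)n1.C1C[C@@H]([C:5](=O)[OH:10])[N:11](C1)[C:6]1=[CH:2]COCC1>>c1cc(cc(c1)Cl)-c1c(cccn1)[C@@H:9]([OH:1])[C@@H:2]1/[C:6](CCOC1)=[N+:11]1\[C@@H](CCC1)[C:5]([O-:10])=O`. In the substrate, C9 is the aldehyde carbon, double-bonded to O1 and attached to a pyridine ring, and the neighbouring ring carbon bears a chlorophenyl group. In the pyranone proline enamine, C2 is a ring carbon double-bonded to C6, and C6 carries N11, the nitrogen of the proline ring. That proline ring bears a carboxylic acid group, with C5 as its carbon and H10 on O10.

Now compare the two sides. C9-C2 forms as a new bond, O1-H10 forms, and H10-O10 breaks. C6-C2 drops to a single bond, as does O1-C9, and N11-C6 rises to a double bond. The drawn product has a positive charge on N11 and a negative charge on O10. The step is an addition of a proline enamine to an aldehyde.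

How high is the saddle point? Does that number change with the kind of energy? And from which zero is it counted?

One convention: counting starts at the separate molecules, in gas-phase electronic energy, if nothing else is said. The source of the energies and geometries is a neural network potential, OrbMol v2. The calculation gives this step a 3.4 kcal/mol barrier in electronic energy above the separated molecules. The barrier comes from a single initial conformer.

The next kind of energy to place is free energy. The treatment of low modes after Grimme gives each vibration an entropy between that of a harmonic oscillator and that of a free rotor, the softer the vibration the closer to the rotor, while zero-point energy and enthalpy stay harmonic. The same saddle point carries a 19.8 kcal/mol barrier in free energy (1 atm, 298 K, low modes treated after Grimme) above the isolated molecules. Put as a shift, free energy in place of electronic energy raises the barrier from the isolated molecules by 16.4 kcal/mol.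

What about the zero? Up to here the two molecules stood apart; a second zero is the bound pair of substrate and enamine. That zero yields a 15.3 kcal/mol barrier in electronic energy above the complex of both partners. The electronic barrier is 11.9 kcal/mol higher from the two partners' complex than from the isolated molecules. Its free-energy counterpart is a 16.0 kcal/mol barrier in free energy above the complex of the two partners.

Where does the step lead? It has a reaction energy that comes to -1.1 kcal/mol in electronic energy between the minima at either end (counted from the reactants' complex, not from the separated molecules). The potential stands in for ωB97M-V with def2-TZVPD. The energy of the saddle point was lowered by three tenths of a kcal/mol, to agree with DFT on steps of this kind. The electronic energies contain no zero-point energy, and a hydrogen moves in this step.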